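`C1CC1[N+:5](=[CH2:7])[O-:6].CC[C:9]#[CH:1]`

A cyclopropyl ring sits on N5 of `C1CC1[N+:5](=[CH2:7])[O-:6]`. That nitrogen also carries the oxygen O6 and, through a double bond, the methylene carbon C7, which holds two hydrogens and no other group. The formal charges are plus on N5 and minus on O6, and the molecule is neutral overall. In `CC[C:9]#[CH:1]` an ethyl group sits on C9, while C1, at the other end of the triple bond, holds one hydrogen. The two ends of this triple bond therefore differ as drawn: one bears a carbon chain, the other a hydrogen.

The step as drawn is `C1CC1[N+:5](=[CH2:7])[O-:6].CC[C:9]#[CH:1]>>CC[C:9]1=[CH:1][O:6][N:5](C2CC2)[CH2:7]1`.

As drawn, from left to right, this step is a 1,3-dipolar cycloaddition of a nitrone to an alkyne.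

Two bonds form, C7-C9 and O6-C1. C7-N5 drops to a single bond. C9-C1 is drawn triple on the left and double on the right. In the drawn product C9, C1, O6, N5 and C7 run round one ring, with the ethyl group on C9 beside C7 and the hydrogen on C1 beside O6. The cyclopropyl ring remains on N5, which now has three single bonds, to O6, to C7 and to that ring, and neither N5 nor O6 carries a formal charge there.

The drawing leaves three matters open: the height of the barrier, the place of the transition state on the path, and its position between early and late. Unless something else is named, barriers are counted from the complex of the two partners and given in electronic energy, in the gas phase, at B3LYP-D3(BJ)/def2-SVP. The bond orders are of Wiberg's kind, in the IAO basis.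

How high is the barrier? The calculation gives a 17.6 kcal/mol barrier in electronic energy above the complex of the two partners at B3LYP-D3(BJ)/def2-SVP in the gas phase. Beside it stands a 20.6 kcal/mol barrier in electronic energy above the complex of the two partners at ωB97M-V/def2-TZVP//B3LYP-D3(BJ)/def2-SVP in the gas phase.

Is the transition state early or late? Early or late is judged here by the bond orders: on average the two forming bonds have come 33% of their way at the transition state (early under 40%, late over 60%), which makes it early; the place on the way, in per cent of the stretch, is a second measure. Along the path the bonds change in one stage.

Where on the path does the transition state lie? The transition state is reached at 40% of the stretch of the path in which the bonds change. The atoms to read at that saddle point are C7 and C9, then O6 and C1: 40% into the stretch of the path in which the bonds change, the electronic energy at B3LYP-D3(BJ)/def2-SVP in the gas phase stands at 17.6 kcal/mol above the complex of the two partners; C7-C9 is 2.14 Å long (bond order 0.37), O6-C1 is 2.13 Å long (0.32).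

Then look again at C7-C9 and O6-C1: 99% into that stretch the energy stands at -27.5 kcal/mol; C7-C9 is 1.55 Å long (bond order 0.96), O6-C1 is 1.46 Å long (0.97).

At 99% of that stretch the path is not yet at its end: the energy there lies 11.4 kcal/mol above the minimum at the product end of the path. The step has a reaction energy of -38.9 kcal/mol in electronic energy between the minima at the two ends of the path at B3LYP-D3(BJ)/def2-SVP in the gas phase.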